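How high is the barrier for this step, `C[Se@:2](=[O:1])[C:8]1(C(=O)C(F)(F)F)CC[CH2:5]1>>C[Se:2][OH:1].O=C(C(F)(F)F)[C:8]1=[CH:5]CC1`, and what does its transition state look like?

The forecaster pictured O1 as a strongly basic oxygen that would pull H5 off C5 in a cyclic transition state of five atoms. Let me show you what that picture was built on, and then we will go through the calculation piece by piece.

Start with what you can read off the drawing. Se2 carries a methyl group, O1 and C8. C8 belongs to a four-membered ring and also bears the trifluoroacetyl group. C5 is the ring neighbour of C8 and carries H5. The left side is one molecule and the right side is two: a selenium compound that now holds the former H5 on O1, and a cyclobutene that keeps the trifluoroacetyl group on C8. As drawn, H5-O1 forms, H5-C5 breaks and C8-Se2 breaks. C5-C8 rises to a double bond and Se2-O1 drops to a single bond.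

As drawn, from left to right, this step is a selenoxide syn elimination.

Take the barrier first. The forecaster reasoned that the trifluoroacetyl group would make C8-Se2 easy to cleave. It argued that negative charge building on C8 should be stabilized by the adjacent carbonyl. It expected the new double bond to be conjugated with that carbonyl. The forecaster thought that the four-membered ring should raise the barrier somewhat. It reasoned that forming a double bond inside that ring would add a cost. The forecaster concluded that the carbonyl would offset that cost, and it guessed a height from the balance.

Take the geometry next. The forecaster expected the transfer of H5 to the basic oxygen to run ahead of the cleavage of C8-Se2. It argued, mistakenly, that an anion-stabilizing group on C8 should favour that order, though an early transfer of H5 would build negative charge on C5, not on C8. The forecaster expected H5-C5 to be stretched substantially at the saddle point. It expected C8-Se2 to be lengthened but only partly broken. The forecaster concluded that these two effects would place the transition state about midway along the path.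

Now let us open the calculation. Before any energy, one convention: unless the sentence names something else, read every energy as electronic energy at ωB97M-V/def2-TZVP on geometries from B3LYP-D3(BJ)/def2-SVP in the gas phase and every barrier as measured from the minimum at the reactant end of the path. The step as a whole carries a reaction energy that comes to -2.9 kcal/mol between the minima at the two ends of the path, in electronic energy at ωB97M-V/def2-TZVP//B3LYP-D3(BJ)/def2-SVP in the gas phase. How high is the climb on the way there? One set of structures, the saddle point and the minima on both sides as optimised at B3LYP-D3(BJ)/def2-SVP, gives a barrier in electronic energy above the minimum at the reactant end of the path in the gas phase of 14.9 kcal/mol at B3LYP-D3(BJ)/def2-SVP, 22.9 kcal/mol at M06-2X/def2-TZVP, 18.5 kcal/mol at PBE0-D3(BJ)/def2-TZVP, 23.3 kcal/mol at ωB97X-D/def2-TZVP and 23.9 kcal/mol at ωB97M-V/def2-TZVP. The blind forecast of 21.0 kcal/mol for the barrier in electronic energy above the minimum at the reactant end of the path at ωB97M-V/def2-TZVP//B3LYP-D3(BJ)/def2-SVP in the gas phase proved 2.9 kcal/mol too low.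

Now the saddle point itself, beginning at the carbon that gives up its hydrogen. The optimised structures give an H5-C5 distance of 1.10 Å at the reactant end of the path and an H5-C5 distance of 1.27 Å at the transition state. The forecast of 1.35 Å for H5-C5 proved 0.08 Å too long, which counts as a hit.

The bond to selenium comes next. The calculation starts from a C8-Se2 distance of 2.09 Å at the reactant end of the path and arrives at a C8-Se2 distance of 2.64 Å at the transition state. The forecast of 2.35 Å for C8-Se2 proved 0.29 Å too short.

On the oxygen side of the transfer, the saddle point has an H5-O1 distance of 1.34 Å, and the path ends at an H5-O1 distance of 0.98 Å at the product end of the path.

How far has each bond come? For that we need a yardstick. By bond order is meant the Wiberg bond order in the IAO basis, by charge the IAO charge, at B3LYP-D3(BJ)/def2-SVP. The saddle point carries H5-C5 with a bond order of 0.53 at the transition state, H5-O1 with a bond order of 0.36 and C8-Se2 with a bond order of 0.30. The bond order of H5-C5 at the transition state, 0.53, is larger than that of C8-Se2, 0.30. Beside them stand C5-C8 with a bond order of 1.26 at the transition state and Se2-O1 with a bond order of 1.12.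

Charges let you watch the selenium and the oxygen over the same stretch of the path. The reactant has Se2 with a charge of 1.09 e at the reactant end of the path, and the saddle point has Se2 with a charge of 0.74 e at the transition state. For the oxygen, the two points give O1 with a charge of -0.84 e at the reactant end of the path and O1 with a charge of -0.68 e at the transition state.

Finally, look at the share of each bond's change. H5-O1 has made 41% of its change in bond order, H5-C5 has made 44% of its change in bond order and C8-Se2 has made 59% of its change in bond order. By this measure, the forecast that the transfer of H5 would run ahead of the cleavage of C8-Se2 does not hold. H5-C5 and H5-O1 are about equally far along at the transition state, and along the path H5-C5 and H5-O1 change together. Along the path the bonds change in one stage. The three forming and breaking bonds have made 48% of their change in bond order on average at the transition state. The blind forecast that the transition state would be central holds: the transition state is central.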